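What the forecaster could see was the drawn structures, the bonds that change, the level and the medium; what it could not see was any number of the calculation. The case is `C[C:2]1(C)[CH:7]=[C:5](c2cc(F)cc(F)c2)[CH:1]=[CH:9][S:4]1>>C[C:2](C)=[CH:7]/[C:5](c1cc(F)cc(F)c1)=[CH:1]\[CH:9]=[S:4]`. On the left side, the six-membered ring runs from S4 through C2, C7, C5, C1 and C9 and back to S4. C2 is the saturated ring carbon and bears two methyl groups, and C5 bears the difluorophenyl group. The ring holds two double bonds, one between C7 and C5 and one between C1 and C9. S4-C2 breaks. On the right side, C2-C7, C5-C1 and S4-C9 each rise to a double bond, while C7-C5 and C1-C9 each drop to a single bond. As drawn, from left to right, this step is a six-electron ring opening of a 2H-thiopyran, in which the bond from sulfur to the saturated ring carbon breaks, to an open-chain thiocarbonyl compound with a cis middle double bond.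

The forecaster reasoned that forming a carbon-sulfur double bond was costly, since the overlap of carbon and sulfur p orbitals was poor. The open chain should therefore lie at high energy relative to the closed ring. The forecaster concluded that the transition state would be late, with the carbon-sulfur bond already far stretched. The forecaster also reasoned that the weak thiocarbonyl would push up the barrier, and that the partly unfolded ring would offer little entropic relief.

What the calculation can say about this one case begins with geometry. How far does the breaking bond reach? The optimised structures have S4-C2 at 1.86 Å at the reactant end of the path and S4-C2 at 2.63 Å at the transition state. The forecast of 2.40 Å for S4-C2 came out 0.23 Å too short. The saddle point carries a single imaginary frequency of 250i cm-1, and the path runs in one stage.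

The look of the saddle point is a matter of the whole chain of bonds. The charges are IAO charges and the bond orders are of Wiberg's kind, in the IAO basis, at B3LYP-D3(BJ)/def2-SVP. The breaking bond appears as S4-C2 with a bond order of 0.27 at the transition state, and S4-C2 has made 73% of its change in bond order. Along the ring, the saddle point has S4-C9 with a bond order of 1.55, C2-C7 with a bond order of 1.47 and C5-C1 with a bond order of 1.38. Two further ring bonds appear as C7-C5 with a bond order of 1.31 and C1-C9 with a bond order of 1.38. As to the position of the saddle point along the path, the blind forecast that the transition state would be late holds: this is a late transition state. On the sulfur end of the breaking bond, the calculation assigns 0.17 e on S4 at the reactant end of the path and -0.06 e on S4 at the transition state. The carbon end has -0.01 e on C2 at the reactant end of the path and 0.13 e on C2 at the transition state.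

The energies remain. Energies are given in free energy (harmonic, 1 atm) at ωB97M-V/def2-TZVP//B3LYP-D3(BJ)/def2-SVP in the gas phase and a barrier is counted from the minimum at the reactant end of the path, unless something else is named. Between reactant and product the calculation gives a reaction energy that comes to 20.7 kcal/mol in free energy (harmonic, 1 atm) between the minima at the two ends of the path at ωB97M-V/def2-TZVP//B3LYP-D3(BJ)/def2-SVP in the gas phase. Two continuum media come next. Going from the gas phase to the SMD (solvation model based on density) continuum model of acetonitrile at B3LYP-D3(BJ)/def2-SVP, in electronic energy, moves the barrier, counted from the reactant at its lowest located minimum, by 0.4 kcal/mol: the two values count as about the same. Going from the gas phase to the SMD (solvation model based on density) continuum model of toluene at B3LYP-D3(BJ)/def2-SVP, in electronic energy, moves the barrier, counted from the reactant at its lowest located minimum, by 0.3 kcal/mol: the two values count as about the same. Now the height of the barrier, across five methods. Keeping the structures of the saddle point and of the minima on both sides as B3LYP-D3(BJ)/def2-SVP gave them, the barrier in free energy (harmonic, 1 atm) above the minimum at the reactant end of the path in the gas phase is 20.1 kcal/mol at B3LYP-D3(BJ)/def2-SVP, 19.3 kcal/mol at B3LYP-D3(BJ)/6-31G(d), 20.4 kcal/mol at B3LYP-D3(BJ)/def2-TZVP, 24.2 kcal/mol at PBE0-D3(BJ)/def2-SVP and 28.6 kcal/mol at ωB97M-V/def2-TZVP. The blind forecast of 32.0 kcal/mol for the barrier in free energy (harmonic, 1 atm) above the minimum at the reactant end of the path at ωB97M-V/def2-TZVP//B3LYP-D3(BJ)/def2-SVP in the gas phase came out 3.4 kcal/mol too high.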